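`C[C:8](C)=[O+:7][O-:9].CCCC[NH:6]C`

Two methyl groups sit on C8 of `C[C:8](C)=[O+:7][O-:9]`, giving that carbon the skeleton of acetone. C8 is double-bonded to O7, which carries a formal plus charge, and O7 is joined to the end oxygen O9, which carries a formal minus charge. The partner on the left, `CCCC[NH:6]C`, is a secondary amine: N6 bears an unbranched butyl chain, a methyl group and the hydrogen H6. The right side holds one molecule, `CCCC[N:6](C)[C:8](C)(C)[O:7][OH:9]`, a hydroperoxide with an amine nitrogen on the carbon next to the peroxide oxygen. As drawn, from left to right, this step is an addition of an N-H bond across a carbonyl oxide.

Two bonds are new on the product side. C8-N6 forms and joins the two molecules, with the amine nitrogen on the carbon that carries the two methyl groups. O9-H6 forms as well, and the end oxygen becomes the hydroxyl end of the hydroperoxide. N6-H6 breaks, and it is the one bond drawn as gone. C8-O7 drops to a single bond. The formal charges on O7 and O9 have no counterpart on the right, where the product is drawn neutral. N6 enters as a secondary amine nitrogen and leaves as a tertiary one. C8 carries no hydrogen on either side of the step.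

In this class two molecules become one; a single level serves throughout, B3LYP-D3(BJ)/def2-SVP in the gas phase, for geometries and harmonic frequencies too; a reaction energy here is the product side's energy less the reactant side's, taken between the separate, relaxed molecules of the two sides; ideal gases, 1 atm for each species, 298.15 K: so the free energies are defined; the entropy term is the step's change of entropy times minus the temperature, and entropy that is lost gives that term a plus sign. The electronic reaction energy of this step, -41.0 kcal/mol, becomes -24.2 kcal/mol in free energy: the correction amounts to +16.8 kcal/mol. Two molecules end as one, so free motion has turned into vibration: the entropy term alone comes to +14.0 kcal/mol; the rest of the correction, +2.8 kcal/mol, is zero-point energy and thermal enthalpy. Over all 30,148 computed steps in which two molecules become one, whatever their class, none larger than 28 non-hydrogen atoms, the correction has a median of +18.1 kcal/mol, and four in five lie between +16.0 kcal/mol and +19.8 kcal/mol; a step of an unknown class can go by the rule by the count of molecules: add 18.1 kcal/mol to its electronic reaction energy, with a margin of 2.1 kcal/mol. That count is mostly of cycloadditions, though, and a whole class of any kind can lie outside its margin, often at about 15 kcal/mol. Among 41 counted steps of this class the median correction is +15.8 kcal/mol; +13.9 kcal/mol to +17.2 kcal/mol holds four in five; the step told here stands inside that range. Knowing the class sharpens the estimate: add 15.8 kcal/mol to the electronic reaction energy of a further step to reach the one in free energy, margin 1.9 kcal/mol, and at least four in five of the counted corrections lie that near the median; what the margin covers is the correction's spread, not the error of a reaction energy. The rule by the count of molecules, worked on this step, gives -22.9 kcal/mol where the calculation has -24.2 kcal/mol: 1.3 kcal/mol apart, inside that rule's margin of 2.1 kcal/mol. The class's rule on this step: -41.0 kcal/mol plus 15.8 kcal/mol gives -25.2 kcal/mol, which lies 1.0 kcal/mol from the computed -24.2 kcal/mol, inside the class's margin of 1.9 kcal/mol; on this step the class's rule is the closer of the two.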